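Read from the structures as drawn, the diene `Cl[C:8]1=[CH:2]C[CH:5]=[CH:4]1` carries chlorine on C8, and C8 is bonded to C2, one of the two ring carbons that gain a bond; the other is C5. The partner in the fluoro member is the aldehyde `FC[CH:1]=[O:3]`, whose carbonyl carbon C1 also gains a bond and bears a fluoromethyl group. The difluoromethyl member uses the aldehyde `FC(F)C[CH:1]=[O:3]`: the carbon on C1 is a methylene group there, and the two fluorines stand on the carbon beyond it. The change thus sits in the side chain of C1, at the carbon next to it and one carbon beyond, and the chlorinated ring is common to both members.

The fluoro member is drawn as `Cl[C:8]1=[CH:2]C[CH:5]=[CH:4]1.FC[CH:1]=[O:3]>>FC[C@@H:1]1[C@H:2]2C[C@H:5]([CH:4]=[C:8]2Cl)[O:3]1`. In it C2-C1 forms, C5-O3 forms, C1-O3 drops to a single bond, C2-C8 drops to a single bond, C4-C5 drops to a single bond, and C8-C4 rises to a double bond.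

From these structures one would expect the fluorine next to C1 to sharpen the electrophilicity of C1 through its inductive pull. The forecaster reasoned that such a pull fades with each intervening bond. The forecaster judged that two fluorines one carbon out should withdraw roughly as much as one fluorine close in, or slightly less. The forecaster reasoned that neither saturated chain conjugates with the carbonyl, and it expected the gap between the barriers to be small. The forecaster concluded that the fluoro aldehyde would have the lower barrier, and it guessed a figure for that gap.

The level is ωB97M-V/def2-TZVP//B3LYP-D3(BJ)/def2-SVP in the gas phase, the energies are given in electronic energy and a barrier is counted from the separated molecules, unless something else is named. The blind forecast that the fluoro member would have the lower barrier holds: the barrier in electronic energy above the separated molecules at ωB97M-V/def2-TZVP//B3LYP-D3(BJ)/def2-SVP in the gas phase for the fluoro member, 15.7 kcal/mol, is lower than that for the difluoromethyl member, 17.0 kcal/mol. For the size of the gap, the blind forecast of 1.5 kcal/mol for the gap by which the fluoro member would lie below the other, both barriers taken in electronic energy above the separated molecules at ωB97M-V/def2-TZVP//B3LYP-D3(BJ)/def2-SVP in the gas phase, came out 0.2 kcal/mol too large, which counts as a hit. In the calculation, the barrier in electronic energy above the separated molecules at ωB97M-V/def2-TZVP//B3LYP-D3(BJ)/def2-SVP in the gas phase of the difluoromethyl member lies 1.3 kcal/mol above that of the fluoro member.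

The substituent stands next to C1. At the transition states the bond to ask about is therefore C2-C1, with C5-O3 beside it. The transition state of each member is endo, and its reacting atoms form a ring of six atoms. For the progress of these bonds, by bond order is meant the Wiberg bond order in the IAO basis, at B3LYP-D3(BJ)/def2-SVP. At the transition state of the fluoro member, C5-O3 is less advanced than C2-C1. C2-C1 is further along than C5-O3 at the transition state of the difluoromethyl member. Set side by side, the two members are about the same in the mean share of their change in bond order that the two forming bonds have made, the share of its change in bond order that C2-C1 has made, the share of its change in bond order that C5-O3 has made and the synchronicity, all at the transition state. Along the path, the transition state is central in both members.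

The step closes at `FC[C@H]1O[C@H]2C=C(Cl)[C@@H]1C2` for the fluoro member and at `FC(F)C[C@@H]1O[C@@H]2C=C(Cl)[C@H]1C2` for the difluoromethyl member. For these two ends, the reaction energy in electronic energy between the separate, relaxed molecules of the two sides at ωB97M-V/def2-TZVP//B3LYP-D3(BJ)/def2-SVP in the gas phase for the fluoro member, -15.4 kcal/mol, and that for the difluoromethyl member, -15.3 kcal/mol, are about the same. The geometry optimisations themselves supply a further comparison, in which the barrier in electronic energy above the separated molecules at B3LYP-D3(BJ)/def2-SVP in the gas phase for the fluoro member, 10.9 kcal/mol, is lower than that for the difluoromethyl member, 13.1 kcal/mol.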